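The ring of atoms in which the bonds change can be read from the reaction as drawn, `c1ccc(S[C:3]([CH:5]=[CH2:1])=[CH2:9])cc1.FC[CH:4]=[O:7]>>FC[C@H:4]1[CH2:1][CH:5]=[C:3](Sc2ccccc2)[CH2:9][O:7]1`. As drawn, from left to right, this step is a hetero-Diels-Alder reaction of a diene with a heterodienophile. What has to be known before any energy is asked for? Which atoms take part. C1 and C9 are the methylene ends of the diene `[CH2:1]=[CH:5][C:3](=[CH2:9])Sc1ccccc1`, with the sulfur-bound phenyl group on C3. C4 and O7 are the carbon and the oxygen of the carbonyl group of `[O:7]=[CH:4]CF`, with the fluoromethyl group on C4. Two bonds form: C1-C4 and C9-O7. C4-O7 drops to a single bond, C1-C5 and C3-C9 each drop to a single bond, and C5-C3 rises to a double bond. At the saddle point the reacting atoms form a ring of six atoms, C1, C5, C3, C9, O7 and C4, and the shape of the transition state is exo.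

That saddle point and the minima on both sides were optimised at B3LYP-D3(BJ)/def2-SVP, and every other level in this text is a single point on those geometries. A sceptic has two things to ask. How high does the saddle point stand? And how far does that number differ from level to level? Unless something else is named, barriers are counted from the separated molecules and given in electronic energy, in the gas phase, at B3LYP-D3(BJ)/def2-SVP.

Take the differences before the values. In the calculation, going from B3LYP-D3(BJ)/def2-SVP to PBE0-D3(BJ)/def2-SVP//B3LYP-D3(BJ)/def2-SVP, in electronic energy in the gas phase, lowers the barrier, counted from the separated molecules, by 1.5 kcal/mol. The other level asked about carries a different functional and a different basis set. For that pair, going from B3LYP-D3(BJ)/def2-SVP to ωB97X-D/6-311+G(d,p)//B3LYP-D3(BJ)/def2-SVP, in electronic energy in the gas phase, raises the barrier, counted from the separated molecules, by 6.8 kcal/mol.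

A shift gives a difference and leaves the height open, so what are the barriers themselves? The starting point of both shifts is a barrier that comes to 14.8 kcal/mol above the separated molecules, in electronic energy at B3LYP-D3(BJ)/def2-SVP in the gas phase. Then comes a barrier that comes to 13.3 kcal/mol above the separated molecules, in electronic energy at PBE0-D3(BJ)/def2-SVP//B3LYP-D3(BJ)/def2-SVP in the gas phase. Next stands a barrier that comes to 21.6 kcal/mol above the separated molecules, in electronic energy at ωB97X-D/6-311+G(d,p)//B3LYP-D3(BJ)/def2-SVP in the gas phase.

One question remains open: where does the product lie against the separated reactants at each of these levels? For `FC[C@H]1CC=C(Sc2ccccc2)CO1` the calculation has a reaction energy of -30.9 kcal/mol between the separate, relaxed molecules of the two sides, in electronic energy at B3LYP-D3(BJ)/def2-SVP in the gas phase. Then comes a reaction energy of -39.5 kcal/mol between the separate, relaxed molecules of the two sides, in electronic energy at PBE0-D3(BJ)/def2-SVP//B3LYP-D3(BJ)/def2-SVP in the gas phase. The last value is a reaction energy of -30.7 kcal/mol between the separate, relaxed molecules of the two sides, in electronic energy at ωB97X-D/6-311+G(d,p)//B3LYP-D3(BJ)/def2-SVP in the gas phase.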